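`C[CH:9]=[CH2:2].N[NH:1][CH:7](O)[C:4](=O)O`

Two bonds have to form, C2-H1 and C9-C4, and two have to break, H1-N1 and C4-C7. The reaction as drawn is `C[CH:9]=[CH2:2].N[NH:1][CH:7](O)[C:4](=O)O>>C[CH:9]([C:4](=O)O)[CH3:2].N/[N:1]=[CH:7]\O`. Reading the labels, N1 carries H1 and a second nitrogen and is bonded to C7; C7 carries a hydroxyl group and C4, the carbon of a carboxylic acid group. In the other molecule C9 and C2 are the two carbons of the double bond: C2 is the terminal one, and C9 bears the methyl group. So H1 has to pass from N1 to C2, and the acid group has to pass from C7 to C9. C9-C2 drops to a single bond and C7-N1 rises to a double bond. The hydroxyl group on C7, the amino group on N1 and the methyl group on C9 stay where they are. The acid group then stands on C9 in `C[CH:9]([C:4](=O)O)[CH3:2]`, and N1 and C7 are joined by the double bond in `N/[N:1]=[CH:7]\O`. At the transition state the reacting atoms form a ring of six atoms, running C2, H1, N1, C7, C4, C9.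

Throughout, energies are given in electronic energy at B3LYP-D3(BJ)/def2-SVP in the gas phase, unless something else is named, and a barrier is counted from the complex of the two partners. Likewise, charges are IAO charges and bond orders are Wiberg bond orders in the IAO basis. Where does the transition state lie? The transition state comes at 35% of the stretch of the path in which the bonds change. Judged by how far the bond changes have come, the transition state is central. The atoms to look at there are H1 with its two neighbours N1 and C2, and C4 with its two neighbours C7 and C9: at 35% of the stretch of the path in which the bonds change the electronic energy at B3LYP-D3(BJ)/def2-SVP in the gas phase is 58.8 kcal/mol above the complex of the two partners, with C2-H1 at 1.25 Å (bond order 0.57), C9-C4 at 2.10 Å (0.37), H1-N1 at 1.41 Å (0.35), C4-C7 at 1.69 Å (0.73). For the climb to this point, the calculation yields a 58.8 kcal/mol barrier in electronic energy above the complex of the two partners at B3LYP-D3(BJ)/def2-SVP in the gas phase. Beside it stands a 71.9 kcal/mol barrier in electronic energy above the complex of the two partners at ωB97M-V/def2-TZVP//B3LYP-D3(BJ)/def2-SVP in the gas phase.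

Which of the two new bonds has come further at the transition state? At the transition state, C2-H1 is further along than C9-C4. And how do the two bonds at C4, C9-C4 and C4-C7, stand there? At the transition state, C9-C4 is further along than C4-C7. How far has H1-N1 come compared with C4-C7, the two bonds that break? At the transition state, C4-C7 is less advanced than H1-N1. Do the bonds change together or one after the other? Along the path H1-N1 changes before C4-C7, and along the path C2-H1 changes before C4-C7. The path runs in one stage. At which point of the stretch does each breaking bond reach its midpoint? H1-N1 reaches half of its change at 32% of the stretch of the path in which the bonds change, and C4-C7 reaches half of its change at 59% of that stretch.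

Attention now moves to C4 and its new neighbour C9, and to H1 and its new neighbour C2: at 96% of the stretch of the path in which the bonds change the electronic energy at B3LYP-D3(BJ)/def2-SVP in the gas phase is 10.7 kcal/mol above the complex of the two partners, with C2-H1 at 1.10 Å (bond order 0.92), C9-C4 at 1.61 Å (0.92), H1-N1 at 1.96 Å (0.04), C4-C7 at 2.19 Å (0.12). At 96% of that stretch the path is not yet at its end: the energy there lies 29.0 kcal/mol above the minimum at the product end of the path. The calculation gives a reaction energy of -18.3 kcal/mol in electronic energy between the minima at the two ends of the path at B3LYP-D3(BJ)/def2-SVP in the gas phase.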